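`C=[CH:3][N@@H+:5](C)[O-:4]`

C3-O4 has to be made and N5-C3 has to be broken in the reaction `C=[CH:3][N@@H+:5](C)[O-:4]>>C=[CH:3][O:4][NH:5]C`. A class here gathers steps in which the same bonds change; in this step a carbon-oxygen bond forms and a carbon-nitrogen bond breaks; its fellow members are steps that start from one molecule, from a public data set, recomputed here. The sorting looks at the changing bonds and at which of them share an atom, at nothing beyond in the molecule; the members hold up to 10 non-hydrogen atoms. The reactant `C=[CH:3][N@@H+:5](C)[O-:4]` is a single open-chain molecule with formal charges on two neighbouring atoms: plus on N5, minus on O4. N5 is a stereocentre as drawn, with four different substituents: the vinyl carbon C3, the oxygen O4, a methyl group and a hydrogen. O4 is a terminal oxygen, bonded to N5 alone. C3 is the inner carbon of the vinyl group: it carries one hydrogen, a double bond to a terminal methylene carbon, and its single bond to N5. C3 and O4 are each bonded to N5, so the two atoms that must join stand one atom apart, and N5 is the atom they share. The vinyl group changes from a substituent on nitrogen to a substituent on oxygen. The product `C=[CH:3][O:4][NH:5]C` has O4 as a bridge between C3 and N5, joined to each by a single bond. O4 and N5 are now neutral, and N5 bears three substituents. In this class one molecule passes through the saddle point; its barriers here are measured from the minimum at the reactant end of the path, at B3LYP-D3(BJ)/def2-SVP, gas phase, on that level's own geometries and harmonic frequencies. At absolute zero the vibrations still hold energy, the zero-point energy; its change up to the saddle point corrects the electronic barrier. This step has an electronic barrier of 29.3 kcal/mol; with zero-point energy it stands at 27.5 kcal/mol: a correction of -1.8 kcal/mol. 137 steps counted for the class: a median correction of -2.1 kcal/mol, four in five between -2.7 kcal/mol and -0.9 kcal/mol; this step's correction lies inside that range. For a further step of the class: its electronic barrier less 2.1 kcal/mol, margin 1.2 kcal/mol: enough in at least four of five counted steps. The rule's answer for this step is 27.2 kcal/mol, the calculated barrier 27.5 kcal/mol; they part by 0.3 kcal/mol: inside the margin.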